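Take the step `[H]/[N:6]=[C:1](/C)N.N[CH2:2][CH2:5][NH2:8]>>C[C:1](N)([NH2:6])[CH2:2]N.[NH:8]=[CH2:5]` and start with the groups that the drawing puts on the reacting atoms. Its class: steps of two public data sets, computed anew, in which bonds between the same elements form, break and change their order in the same pattern. What are the two molecules on the left? One is acetamidine, `[H]/[N:6]=[C:1](/C)N`: C1 carries a methyl group and an amino group and is doubly bonded to N6, which bears one hydrogen. Its partner is ethylenediamine, `N[CH2:2][CH2:5][NH2:8]`, a chain of two methylene carbons, C2 and C5, with an amino group at each end. C2 carries one of these amino groups, and that group keeps all its bonds through the step. C5 carries the other one, whose nitrogen is N8, and one of the two hydrogens on N8 is H8.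

Which bonds have to change? Two bonds break: C2-C5, the carbon-carbon bond of the chain, and N8-H8. Two bonds form: C2-C1 and H8-N6. You can read off the other two changes as well: C1-N6 drops to a single bond, and C5-N8 rises to a double bond. All six changes belong to the same step. Where do the reacting atoms stand at the saddle point? There C1, C2, C5, N8, H8 and N6 form a ring of six atoms.

And what comes out? You get two molecules again. In `C[C:1](N)([NH2:6])[CH2:2]N`, C1 now bears the methyl group, two amino groups and the methylene carbon C2. The other product is methanimine, `[CH2:5]=[NH:8]`, with C5 as a methylene end doubly bonded to N8, which keeps one hydrogen.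

The geometries come from B3LYP-D3(BJ)/def2-SVP; the barriers, electronic energies in the gas phase, count from the separated molecules. This step's barrier reads 81.5 kcal/mol at M06-2X/def2-TZVP and 83.1 kcal/mol at ωB97M-V/def2-TZVP, a move by +1.6 kcal/mol. Eight of ten of the 88 steps of its class computed alike show a move between +0.4 kcal/mol and +2.6 kcal/mol, with a median of +1.9 kcal/mol: this step lies inside that span. In eight of ten or more of these steps the class's median, added to the barrier at M06-2X/def2-TZVP, gave the barrier at ωB97M-V/def2-TZVP to within 1.5 kcal/mol: on a next step of the class computed alike allow for that much. On this step itself 81.5 kcal/mol with the median added gives 83.4 kcal/mol, 0.3 kcal/mol from the 83.1 kcal/mol at ωB97M-V/def2-TZVP: within that allowance; with nothing added the two barriers lie 1.6 kcal/mol apart; this step is one of the 88 steps counted.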